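Question: how does `CNOCOC(C)C` split into `CNOC(C)C` and `C=O`, in what sequence do the bonds change, and how high is the barrier?

Start from the structures as drawn, `CN[O:4][CH2:5][O:1][CH:7](C)C>>CN[O:4][CH:7](C)C.[O:1]=[CH2:5]`. The methylene carbon C5 sits between two oxygens. O1 on one side carries the isopropyl carbon C7, which bears two methyl groups. O4 on the other side is bonded to a nitrogen that carries a methyl group. In the products the isopropyl group stands on O4, and C5 and O1 leave as a carbonyl compound. Read bond by bond: C7-O4 forms, C7-O1 breaks, C5-O4 breaks, and C5-O1 rises to a double bond. The reacting atoms O4, C5, O1 and C7 form a ring of four atoms at the transition state.

What would one expect from these structures alone? The forecaster reasoned that a small reacting ring should make the step costly. It reasoned that loosening C5-O4 would leave C5 next to O1, whose lone pair could support the carbon, while O4 would keep the electron pair beside its nitrogen. The forecaster judged that breaking C7-O1 at the outset would be the harder event, since C7 would have to carry positive charge with no oxygen to help it. It therefore expected C5-O4 to stretch before C7-O1. The forecaster pictured a path in two stages, in which a stretching that separates charge would be followed by an attack of O4 on C7 that expels the carbonyl fragment. It expected the saddle point to lie in the middle of the path. The forecaster thought that the help from oxygen and nitrogen should keep the barrier within bounds despite the ring.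

Now along the computed path. Two conventions are needed: energies are given in electronic energy at B3LYP-D3(BJ)/def2-SVP in the gas phase, unless something else is named, and a barrier is counted from the minimum at the reactant end of the path; and by bond order is meant the Wiberg bond order in the IAO basis.

Near the reactant end the thing to look at is the two bonds to be broken, and how distant O4 is from C7: at 2% of the stretch of the path in which the bonds change the electronic energy at B3LYP-D3(BJ)/def2-SVP in the gas phase is 23.5 kcal/mol above the minimum at the reactant end of the path, with C7-O4 at 2.50 Å (bond order 0.03), C7-O1 at 1.69 Å (0.80), C5-O4 at 1.41 Å (0.95).

Where does the top of the path lie? The transition state comes at 42% of the stretch of the path in which the bonds change. On the sequence of the two breaking bonds, the blind forecast that C5-O4 would change before C7-O1 along the path does not hold: along the path C5-O4 lags behind C7-O1. The placement of each along the stretch is this: C7-O1 is half changed at 28% of the stretch of the path in which the bonds change, while C5-O4 is half changed at 58% of that stretch. For the position of the saddle point, the blind forecast that the transition state would be central holds: judged by how far the bond changes have come, the transition state is central.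

Beyond the top, look again at the same three contacts, in particular at what is left between C7 and O1 and at what O4 shares with its two carbon neighbours: at 75% of the stretch of the path in which the bonds change the electronic energy at B3LYP-D3(BJ)/def2-SVP in the gas phase is 46.0 kcal/mol above the minimum at the reactant end of the path, with C7-O4 at 1.78 Å (bond order 0.73), C7-O1 at 2.71 Å (0.01), C5-O4 at 1.89 Å (0.32).

The blind forecast that the path would run in two stages does not hold: the path has a single stage.

How high is the climb? The path's own level yields a barrier in electronic energy above the minimum at the reactant end of the path at B3LYP-D3(BJ)/def2-SVP in the gas phase that comes to 66.9 kcal/mol. A single-point energy on the same geometries leads to a barrier in electronic energy above the minimum at the reactant end of the path at ωB97M-V/def2-TZVP//B3LYP-D3(BJ)/def2-SVP in the gas phase that comes to 72.3 kcal/mol. As to the height, the blind forecast of 45.0 kcal/mol for the barrier in electronic energy above the minimum at the reactant end of the path at B3LYP-D3(BJ)/def2-SVP in the gas phase came out 21.9 kcal/mol too low.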